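`COc1ccccc1S[C:5]([O:4][CH2:8][CH:2]=[CH2:9])=[S:1]`

S1-C9 forms and O4-C8 breaks in the reaction `COc1ccccc1S[C:5]([O:4][CH2:8][CH:2]=[CH2:9])=[S:1]>>COc1ccccc1S[C:5](=[O:4])[S:1][CH2:9][CH:2]=[CH2:8]`. As drawn, from left to right, this step is a [3,3] rearrangement of an O-allylic thiono compound to the S-allylic thiolo compound, drawn as one step. The reactant is one neutral molecule. C5 is its thiocarbonyl carbon: S1 is doubly bonded to it, and O4 joins it by a single bond. O4 carries an allyl chain through its methylene carbon C8; the chain runs on to C2, which bears one hydrogen, and ends in the terminal methylene carbon C9, doubly bonded to C2. C5 has a third substituent, a sulfur atom attached to a benzene ring, and the ring carries a methoxy group on the carbon next to the one bearing that sulfur. The product is also one neutral molecule, an isomer of the reactant, in which C5 is a carbonyl carbon between two sulfur atoms. S1 is now the sulfur that carries the allyl chain, and it holds that chain through C9. On the product side S1-C9 is the new bond, a sulfur-carbon single bond from the former thiocarbonyl sulfur to the former terminal carbon of the alkene. O4-C8 is gone. C5-O4 rises to a double bond, and S1-C5 drops to a single bond. In the chain, C8-C2 rises to a double bond and C2-C9 drops to a single bond, which leaves C8 as the terminal methylene carbon and C9 as the methylene carbon bound to sulfur. The reacting atoms form a ring of six atoms at the transition state, a boat. For both reaction energies the reactant side's energy is taken off the product side's: a difference between the reactant and the product, each at its lowest located minimum; the class is one in which one molecule becomes another; the geometries, the harmonic frequencies and the energies all come from one level, B3LYP-D3(BJ)/def2-SVP in the gas phase. A correction of -0.9 kcal/mol leads from this step's reaction energy of -13.1 kcal/mol in electronic energy to -14.0 kcal/mol with zero-point energy. With the count of molecules unchanged no vibration is won from free motion or lost to it; each vibration holds zero-point energy even at absolute zero, and the correction comes from how stiff the vibrations are on either side. Over all 14,077 computed steps in which one molecule becomes another, whatever their class, none larger than 26 non-hydrogen atoms, the correction has a median of 0.0 kcal/mol, and four in five lie between -0.9 kcal/mol and +1.8 kcal/mol; without a class to go by, the estimate is the electronic reaction energy itself, give or take 1.8 kcal/mol. In this one class 344 steps are counted: median correction -0.8 kcal/mol, four fifths of them between -1.0 kcal/mol and -0.7 kcal/mol; the step told here stands inside that range. To estimate the reaction energy with zero-point energy of a further step of this class, take 0.8 kcal/mol off its electronic reaction energy and allow 0.2 kcal/mol, that range's farthest reach from its median; the two margins come from how far the corrections scatter; the error of the level itself is in neither. Worked on this step, the rule by the count of molecules keeps -13.1 kcal/mol; computed: -14.0 kcal/mol; 0.9 kcal/mol apart, inside the count's margin of 1.8 kcal/mol. The class's rule, worked likewise: -13.1 kcal/mol less 0.8 kcal/mol gives -13.9 kcal/mol, 0.1 kcal/mol from the computed -14.0 kcal/mol, inside the class's margin of 0.2 kcal/mol; on this step the class's rule is the closer of the two.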